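What has to be made and broken in `C[C:5]1=[C:7](c2ccc(Br)cc2)[CH2:8][C:2](=[O:1])[CH2:9]1>>C[C:5]([C:7](c1ccc(Br)cc1)=[CH2:8])=[CH2:9].[C-:2]#[O+:1]`? Two bonds break, C8-C2 and C9-C2, and every other change is one of bond order.

The step drawn here, read from left to right, is a cheletropic loss of carbon monoxide from a cyclic ketone to a diene.

What is the reactant? It is a five-membered ring of C5, C7, C8, C2 and C9, with the ketone at C2, O1 as its oxygen, and a double bond between C5 and C7. C8 and C9 are methylene groups, and each stands between the carbonyl carbon and one alkene carbon. What sits on the alkene carbons? C5 carries a methyl group and C7 a para-bromophenyl group.

Now look at the diene, `[CH2:9]=[C:5](C)[C:7](=[CH2:8])c1ccc(Br)cc1`. C8-C7 rises to a double bond, C5-C9 rises to a double bond, and C7-C5 drops to a single bond. Its open chain runs C8, C7, C5, C9 and ends in two methylene groups.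

And the other product? It is carbon monoxide, `[C-:2]#[O+:1]`. The double bond C2-O1 of the ketone is drawn there as a triple bond, with a formal minus charge on C2 and a formal plus charge on O1.

A solvent model enters by single points alone, on the geometries optimised in the gas phase; a barrier is counted from the reactant at its lowest located minimum; one level serves throughout, B3LYP-D3(BJ)/def2-SVP, and the energies are electronic. In a conductor-like polarizable continuum model of acetonitrile this step's barrier is 58.6 kcal/mol; in the SMD (solvation model based on density) continuum model of acetonitrile it is 60.7 kcal/mol; the shift with the change of model is +2.1 kcal/mol. Taking the 453 counted steps of the class together, the same change of model shifts the barrier by +1.3 kcal/mol in the median, and by +1.0 kcal/mol to +2.1 kcal/mol in eight of ten; this step is one of the counted; it lies at the upper edge of that span. Turning to a further step of this class, add 1.3 kcal/mol to its barrier in the conductor-like model of acetonitrile to estimate the one in the SMD model of acetonitrile, in most cases within 0.8 kcal/mol (so far does the span reach from its median); the margin takes up the spread of the shift: how near a continuum model comes to a real solvent is another matter; at 0.8 kcal/mol the margin is over half of the median's 1.3 kcal/mol: the rule says which way the barrier shifts rather than how far. Taking this step as the case, 58.6 kcal/mol plus 1.3 kcal/mol is 59.9 kcal/mol; computed in the SMD model of acetonitrile, the barrier is 60.7 kcal/mol; the gap, 0.8 kcal/mol, lies inside the margin; with nothing added the gap would be 2.1 kcal/mol.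

How often such an estimate holds was counted on some computed cases of the class; for further cases it may hold less often.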